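In `CC(=O)c1ccc([C@H:9]2[CH:4]=[CH:6][CH2:8][O:3][S@:2]2=O)cc1` the carbon C9 bears a hydrogen and a phenyl ring with an acetyl group in the para position, and it is bonded to the sulfur S2. That sulfur holds an oxygen outside the ring as well as the ring oxygen O3, which links it to the methylene carbon C8. Between C9 and C8 runs the C4-C6 double bond.

The step as drawn is `CC(=O)c1ccc([C@H:9]2[CH:4]=[CH:6][CH2:8][O:3][S@:2]2=O)cc1>>CC(=O)c1ccc(/[CH:9]=[CH:4]/[CH:6]=[CH2:8])cc1.O=[S:2]=[O:3]`. The step drawn here, read from left to right, is a retro-hetero-Diels-Alder loss of sulfur dioxide from a sultine to a diene.

Which bonds change? C9-S2 and C8-O3 break. C4-C6 drops to a single bond, while C9-C4 and C6-C8 each rise to a double bond. O3-S2 rises to a double bond, and sulfur dioxide leaves the diene behind.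

How high should the climb be? From the structures one would expect the aryl ring on C9 to conjugate with the growing double bond to C4, and that should ease the climb. The forecaster reasoned that the acetyl group would add slightly to this help. It judged this ring to be fragile, and it reasoned that the ring should fall apart easily.

And the energy balance? The forecaster reasoned that sigma bonds would be traded for new pi bonds in the diene and in sulfur dioxide. It expected the step to be endothermic on balance, and it thought that conjugation of the new diene with the aryl ring should keep the cost down.

Now the climb itself. Barriers are counted from the reactant at its lowest located minimum; unless something else is named they are given in electronic energy, in the gas phase, at ωB97M-V/def2-TZVP//B3LYP-D3(BJ)/def2-SVP. The calculation gives a barrier of 23.9 kcal/mol in electronic energy above the reactant at its lowest located minimum at ωB97M-V/def2-TZVP//B3LYP-D3(BJ)/def2-SVP in the gas phase. The blind forecast of 20.0 kcal/mol for the barrier in electronic energy above the reactant at its lowest located minimum at ωB97M-V/def2-TZVP//B3LYP-D3(BJ)/def2-SVP in the gas phase came out 3.9 kcal/mol too low.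

From where else can the count start? The path has a minimum of its own at the reactant end, and from there the calculation has a barrier of 23.9 kcal/mol in electronic energy above the minimum at the reactant end of the path at ωB97M-V/def2-TZVP//B3LYP-D3(BJ)/def2-SVP in the gas phase.

What does the method do to this saddle point? On the geometries optimised at B3LYP-D3(BJ)/def2-SVP, the saddle point's and those of the minima on both sides, the barrier in electronic energy above the reactant at its lowest located minimum in the gas phase comes to 18.1 kcal/mol at B3LYP-D3(BJ)/def2-SVP, 27.4 kcal/mol at M06-2X/6-31G(d), 19.7 kcal/mol at PBE0-D3(BJ)/def2-TZVP, 23.8 kcal/mol at ωB97X-D/6-311+G(d,p) and 23.9 kcal/mol at ωB97M-V/def2-TZVP. Each method can also be set against the level of the geometry. To begin with, going from B3LYP-D3(BJ)/def2-SVP to PBE0-D3(BJ)/def2-TZVP//B3LYP-D3(BJ)/def2-SVP, in electronic energy in the gas phase, raises the barrier, counted from the reactant at its lowest located minimum, by 1.6 kcal/mol. Next, going from B3LYP-D3(BJ)/def2-SVP to ωB97X-D/6-311+G(d,p)//B3LYP-D3(BJ)/def2-SVP, in electronic energy in the gas phase, raises the barrier, counted from the reactant at its lowest located minimum, by 5.6 kcal/mol. Lastly, going from B3LYP-D3(BJ)/def2-SVP to M06-2X/6-31G(d)//B3LYP-D3(BJ)/def2-SVP, in electronic energy in the gas phase, raises the barrier, counted from the reactant at its lowest located minimum, by 9.3 kcal/mol.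

What does a surrounding medium do? For acetonitrile, going from the gas phase to a conductor-like polarizable continuum model of acetonitrile at B3LYP-D3(BJ)/def2-SVP, in electronic energy, moves the barrier, counted from the reactant at its lowest located minimum, by 1.0 kcal/mol, which counts as about the same. Beside it, going from the gas phase to the SMD (solvation model based on density) continuum model of acetonitrile at B3LYP-D3(BJ)/def2-SVP, in electronic energy, moves the barrier, counted from the reactant at its lowest located minimum, by 1.0 kcal/mol, which counts as about the same. For toluene, going from the gas phase to a conductor-like polarizable continuum model of toluene at B3LYP-D3(BJ)/def2-SVP, in electronic energy, moves the barrier, counted from the reactant at its lowest located minimum, by 0.5 kcal/mol, which counts as about the same. Finally, going from the gas phase to the SMD (solvation model based on density) continuum model of toluene at B3LYP-D3(BJ)/def2-SVP, in electronic energy, moves the barrier, counted from the reactant at its lowest located minimum, by 0.5 kcal/mol, which counts as about the same.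

Where does the step lead? The path ends with a 3.8 kcal/mol reaction energy in electronic energy between the minima at the two ends of the path at ωB97M-V/def2-TZVP//B3LYP-D3(BJ)/def2-SVP in the gas phase. The geometry's own level has a 5.9 kcal/mol reaction energy in electronic energy between the minima at the two ends of the path at B3LYP-D3(BJ)/def2-SVP in the gas phase. The two sides stand at a 6.2 kcal/mol reaction energy in electronic energy between the separate, relaxed molecules of the two sides at ωB97M-V/def2-TZVP//B3LYP-D3(BJ)/def2-SVP in the gas phase. The blind forecast of 5.0 kcal/mol for the reaction energy in electronic energy between the separate, relaxed molecules of the two sides at ωB97M-V/def2-TZVP//B3LYP-D3(BJ)/def2-SVP in the gas phase came out 1.2 kcal/mol too low, which counts as a hit.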